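The question: for the step `c1cc(C2CCCC2)[c:3]([N:2]=[N+:6]=[N-:1])[n:8]c1>>c1cc(C2CCCC2)[c:3]2[n:2][n:6][n:1][n:8]2c1`, name the bonds that change, then say how high the barrier is and where the transition state lies on the path.

The reactant `[N-:1]=[N+:6]=[N:2][c:3]1[n:8]cccc1C1CCCC1` is a pyridine ring that carries two groups on neighbouring ring carbons. The azide group is attached to C3 through N2; N6 is the central atom of the chain and N1 is its terminal atom. C3 is a ring carbon of the pyridine. On one side of C3 stands the ring nitrogen N8, and on the other side stands the ring carbon that carries the cyclopentyl group. As drawn, N6 bears a formal positive charge and N1 a formal negative charge.

The product `c1cc(C2CCCC2)[c:3]2[n:2][n:6][n:1][n:8]2c1` keeps the cyclopentyl group and the six-membered ring, and it adds a fused five-membered ring with four nitrogen atoms. The new bond is N8-N1: it forms between the ring nitrogen and the terminal atom of the azide chain, and it closes the new ring. In the product N2 stands between C3 and N6, and N1 stands between N6 and N8, so the order of the chain stays the same inside the ring. C3 and N8 are the atoms shared by both rings. Further bonds belong to the change, and all lie inside the new ring: in Kekulé form C3-N2 becomes double while N2-N6 and C3-N8 become single, and N6-N1, double on both sides, changes only in its computed bond order. No atom is lost or gained between the two drawings.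

The step drawn here, read from left to right, is an azide-tetrazole ring closure.

What is open is the height of the climb to close N8-N1 and the place of the transition state along the path. For the energies, barriers are counted from the minimum at the reactant end of the path; unless something else is named they are given in electronic energy, in the gas phase, at B3LYP-D3(BJ)/def2-SVP. For the bonds, bond orders are Wiberg bond orders in the IAO basis.

The atoms to look at on the path are N8 and N1, the pair that has to bond. 25% into the stretch of the path in which the bonds change, the electronic energy at B3LYP-D3(BJ)/def2-SVP in the gas phase stands at 17.6 kcal/mol above the minimum at the reactant end of the path; N8-N1 is 2.23 Å long (bond order 0.22).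

Where does the transition state lie? The transition state comes at 46% of the stretch of the path in which the bonds change. Judged by how far the bond changes have come, the transition state is early.

In how many stages do the bonds change? Along the path the bonds change in one stage.

How high is the transition state? The step has a barrier in electronic energy above the minimum at the reactant end of the path at B3LYP-D3(BJ)/def2-SVP in the gas phase that comes to 19.3 kcal/mol. Beside it stands a barrier in electronic energy above the minimum at the reactant end of the path at ωB97M-V/def2-TZVP//B3LYP-D3(BJ)/def2-SVP in the gas phase that comes to 19.1 kcal/mol.

The bond to read once more is N8-N1. 50% into the stretch of the path in which the bonds change, the electronic energy at B3LYP-D3(BJ)/def2-SVP in the gas phase stands at 19.1 kcal/mol above the minimum at the reactant end of the path; N8-N1 is 1.96 Å long (bond order 0.48). At 50% of that stretch the path is not yet at its end: the energy there lies 19.9 kcal/mol above the minimum at the product end of the path. The calculation gives a -0.8 kcal/mol reaction energy in electronic energy between the minima at the two ends of the path at B3LYP-D3(BJ)/def2-SVP in the gas phase.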